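`[CH:1]#[N+:4][S-:3].COC(=O)[C:9]#[C:8]C(F)(F)F`

Two new bonds form in this reaction: C1-C8, which joins the carbon end of the one molecule to the alkyne carbon bearing the trifluoromethyl group, and S3-C9, which joins its sulfur end to the alkyne carbon bearing the ester group. The whole change, with labels on the reacting atoms, is `[CH:1]#[N+:4][S-:3].COC(=O)[C:9]#[C:8]C(F)(F)F>>COC(=O)[c:9]1[s:3][n:4][cH:1][c:8]1C(F)(F)F`. Every atom of the two starting molecules is present in the product, and nothing is split off.

One starting molecule is the nitrile sulfide `[CH:1]#[N+:4][S-:3]`, a chain of three heavy atoms. C1 carries a single hydrogen and is joined by a triple bond to N4, and N4 is joined in turn to S3. As drawn, N4 bears the positive formal charge and S3 the negative one. Hydrogen is the sole substituent of this molecule, and S3 carries none.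

The other starting molecule is the alkyne `COC(=O)[C:9]#[C:8]C(F)(F)F`, in which C8 and C9 share a triple bond. Neither of these two carbons bears a hydrogen. C9 carries a methyl ester group, attached through its carbonyl carbon, and C8 carries a trifluoromethyl group.

The product is the isothiazole `COC(=O)[c:9]1[s:3][n:4][cH:1][c:8]1C(F)(F)F`, whose five-membered ring holds one sulfur, one nitrogen and three carbons. Going round the ring from the sulfur, the atoms are S3, N4, C1, C8 and C9, and C9 is joined back to S3. C1-N4 and C8-C9, each drawn as a triple bond in its starting molecule, stand in the product as bonds of this ring. C1 keeps its hydrogen. C8 keeps the trifluoromethyl group, and C9, the ring carbon bonded to S3, keeps the ester group, so the two groups sit on neighbouring ring carbons.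

This reaction's class has a card, which rests on 39 reactions of our own computing; each is, as drawn, a 1,3-dipolar cycloaddition of a nitrile sulfide to an alkyne, and has a path that joins its two ends; all of them pair a nitrile sulfide with an internal alkyne, and vary in the group on the nitrile sulfide's carbon and in the group on the beta carbon of the alkynoate. At ωB97M-V/def2-TZVP//B3LYP-D3(BJ)/def2-SVP in the gas phase, all energies are electronic; a barrier counts from the separated molecules. The card's barriers have a median of 5.6 kcal/mol; eight of ten lie between 2.6 kcal/mol and 9.3 kcal/mol. With each member left out in turn, the median of the others misses its barrier by 2.5 kcal/mol on the mean and comes within two kcal/mol for 44% of them. The card's estimate for this reaction, made without it, comes to 5.9 kcal/mol. Computed for this reaction itself, the barrier is 4.8 kcal/mol. Among the card's barriers this one lies inside the span that holds eight of ten. The estimate is 1.1 kcal/mol too high; this miss is smaller than the card's mean error, 2.5 kcal/mol. At the saddle point, for C1-C8 eight of ten of the card's reactions have 2.30 Å to 2.51 Å, the card estimates 2.41 Å, and the calculation gives 2.53 Å; for S3-C9 eight of ten of the card's reactions have 2.61 Å to 2.88 Å, the card estimates 2.71 Å, and the calculation gives 2.65 Å. As judged by how far its bonds have changed, the saddle point is early.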